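What the forecaster could see was the reaction as drawn, `COc1ccc([C@H]2CC(=O)[C@@H](C)[C@@H](c3ccc(OC)cc3)N2C(=O)[CH2:4][Cl:2])cc1.OCC[S-:1]>>COc1ccc([C@H]2CC(=O)[C@@H](C)[C@@H](c3ccc(OC)cc3)N2C(=O)[CH2:4][S:1]CCO)cc1.[Cl-:2]`, together with the bonds that change, and what it could not see was any number of the calculation. As drawn, from left to right, this step is a displacement of chloride from a chloroacetamide by a thiolate. The substrate carries a six-membered ring with a ketone, a methyl group and two methoxyphenyl groups, and its ring nitrogen bears the chloroacetyl group. In the drawn reactants, C4 is a methylene carbon joined to the amide carbonyl carbon and to Cl2, and S1 is the anionic sulfur of the hydroxyethanethiolate. In the drawn products, C4-S1 is a new bond and Cl2 stands apart as chloride.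

The forecaster pictured S1 attacking C4 from the side opposite Cl2. It reasoned that the neighbouring amide carbonyl should activate C4, and that a primary centre should offer little hindrance. The forecaster assumed a plain thiolate attacking a plain alkyl chloride as its reference height. It reasoned that carbonyl activation should lower that height, and that the loss of stabilising contacts within the bound partners should raise it somewhat. The forecaster judged the step clearly exothermic, and it reasoned that the transition state should be fairly early. It expected C4-Cl2 to be moderately stretched and C4-S1 to remain long.

No DFT was run here: OrbMol v2 is a neural network potential fitted to ωB97M-V/def2-TZVPD data; only one starting conformer was followed. Unless something else is named, barriers are counted from the complex of the two partners and given in electronic energy, in the gas phase, from OrbMol v2. For this step the calculation finds a barrier of 5.4 kcal/mol. The blind forecast of 9.0 kcal/mol for the barrier was 3.6 kcal/mol too high.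

The saddle point has an angle S1-C4-Cl2 of 176° at the transition state. By bond order is meant the Wiberg bond order from GFN2-xTB, by charge the GFN2-xTB charge, on the potential's geometries. The same geometry carries a bond order of 0.52 for C4-Cl2 at the transition state and a bond order of 0.34 for C4-S1.

For the carbon-chlorine bond, the reactant side shows C4-Cl2 measuring 1.82 Å at the reactant end of the path, and the saddle point shows C4-Cl2 measuring 2.16 Å at the transition state. The forecast of 2.20 Å for C4-Cl2 was 0.04 Å too long, which counts as a hit. For the carbon-sulfur bond, the product side shows C4-S1 measuring 1.82 Å at the product end of the path, and the saddle point shows C4-S1 measuring 2.52 Å at the transition state. The forecast of 2.55 Å for C4-S1 was 0.03 Å too long, which counts as a hit.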